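The bonds of this reaction change within a ring of six atoms, drawn here for the hydrogen member: `[CH2:4]=[CH:3][CH:6]=[CH2:8].c1cc(C[CH:9]=[O:5])ccn1>>c1cc(C[C@@H:9]2[CH2:4][CH:3]=[CH:6][CH2:8][O:5]2)ccn1`. Going round that ring, one meets C4, C3, C6 and C8 of the diene `[CH2:4]=[CH:3][CH:6]=[CH2:8]`, then O5 and C9 of the carbonyl group of `[O:5]=[CH:9]Cc1ccncc1`, and so returns to C4. Two bonds form, C4-C9 and C8-O5, and each joins one end of the diene to one atom of the carbonyl group. As drawn, C3-C6 rises to a double bond, C4-C3 and C6-C8 each drop to a single bond, and C9-O5 drops to a single bond as well. The product `[CH:6]1=[CH:3][CH2:4][C@@H:9](Cc2ccncc2)[O:5][CH2:8]1` carries a six-membered ring with one oxygen atom in it and a double bond between C3 and C6, and C9 bears a methylene group that links it to the pyridine ring.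

Six members share this scheme, and the carbonyl partner is the same molecule in each. One position varies: the group on C8, the diene carbon that takes up O5. Beside the diene of the hydrogen member stand `[CH2:4]=[CH:3]/[CH:6]=[CH:8]/Cl` in the chloro member, `[CH2:4]=[CH:3]/[CH:6]=[CH:8]/C` in the methyl member and `[CH2:4]=[CH:3]/[CH:6]=[CH:8]/Br` in the bromo member, then `[CH2:4]=[CH:3]/[CH:6]=[CH:8]/F` in the fluoro member and `[CH2:4]=[CH:3]/[CH:6]=[CH:8]/C(F)(F)F` in the trifluoromethyl member. The varied group thus sits directly on a reacting atom, while C4, at the other end of the diene, carries none of it. In the product C8 then bears both O5 and that group, as in `Cl[C@@H:8]1[CH:6]=[CH:3][CH2:4][C@@H:9](Cc2ccncc2)[O:5]1`. As drawn, the members fall into three groups: in the chloro, bromo and fluoro members a halogen atom is bonded to C8; in the methyl and trifluoromethyl members a carbon atom is; in the hydrogen member C8 is a methylene end. The ring at the transition state has six atoms in each member, and the atoms that take up the new bonds carry the same labels throughout.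

How high is the barrier in each member? How far have the two new bonds come at the transition state? Which other quantity moves along with the barrier?

One convention serves for the energies: unless something else is named, barriers are counted from the separated molecules and given in electronic energy, in the gas phase, at ωB97M-V/def2-TZVP//B3LYP-D3(BJ)/def2-SVP. The computed values stand in rising order of the barrier in electronic energy above the separated molecules at ωB97M-V/def2-TZVP//B3LYP-D3(BJ)/def2-SVP in the gas phase: the fluoro member, 20.5 kcal/mol, and the methyl member, 20.7 kcal/mol, about the same; the chloro member, 22.6 kcal/mol, and the bromo member, 23.0 kcal/mol, about the same; the hydrogen member, 24.4 kcal/mol; the trifluoromethyl member, 25.5 kcal/mol. Those six values span a range of 5.0 kcal/mol between the lowest and the highest value of the barrier in electronic energy above the separated molecules at ωB97M-V/def2-TZVP//B3LYP-D3(BJ)/def2-SVP in the gas phase in the series.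

The geometry of the saddle point is the next thing to ask about: how long are the two forming bonds there? The optimised structures have 2.05 Å for C4-C9 and 2.05 Å for C8-O5 at the transition state of the hydrogen member, 2.00 Å for C4-C9 and 2.08 Å for C8-O5 at the transition state of the chloro member and 2.02 Å for C4-C9 and 2.09 Å for C8-O5 at the transition state of the methyl member. Next to these stand 2.00 Å for C4-C9 and 2.08 Å for C8-O5 at the transition state of the bromo member, 2.06 Å for C4-C9 and 2.06 Å for C8-O5 at the transition state of the fluoro member and 2.05 Å for C4-C9 and 2.02 Å for C8-O5 at the transition state of the trifluoromethyl member.

A second measure of the same two bonds is the bond order, and by bond order is meant the Wiberg bond order in the IAO basis, at B3LYP-D3(BJ)/def2-SVP. How far has each bond come at the saddle point? C4-C9 stands at 47% of its change in bond order at the transition state of the hydrogen member, and C8-O5 stands at 36% of its change in bond order. With a carbon atom on C8, C4-C9 stands at 49% of its change in bond order at the transition state of the methyl member, and C8-O5 stands at 33% of its change in bond order. The trifluoromethyl group also puts a carbon atom on C8: C4-C9 stands at 47% of its change in bond order at the transition state of the trifluoromethyl member, and C8-O5 stands at 37% of its change in bond order. With a halogen atom on C8, C4-C9 stands at 50% of its change in bond order at the transition state of the chloro member, and C8-O5 stands at 30% of its change in bond order. Next, C4-C9 stands at 50% of its change in bond order at the transition state of the bromo member, and C8-O5 stands at 30% of its change in bond order. Then C4-C9 stands at 47% of its change in bond order at the transition state of the fluoro member, and C8-O5 stands at 30% of its change in bond order. Within this group, C4-C9 is further along than C8-O5 at the transition state of the chloro member, C4-C9 is further along than C8-O5 at the transition state of the bromo member, and C4-C9 is further along than C8-O5 at the transition state of the fluoro member.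

Where on the path does each saddle point stand? Of the three with a halogen atom on C8, the transition state of the chloro member is early, the transition state of the fluoro member is early, and the transition state of the bromo member is central. With hydrogen or a carbon atom on C8, the transition state of the hydrogen member is central, the transition state of the methyl member is central, and the transition state of the trifluoromethyl member is central.

One quantity remains, the energy of the overall change from the two reactants to the product. Member by member, the computed values come in rising order of the reaction energy in electronic energy between the separate, relaxed molecules of the two sides at ωB97M-V/def2-TZVP//B3LYP-D3(BJ)/def2-SVP in the gas phase: the fluoro member, -38.2 kcal/mol; the bromo member, -35.0 kcal/mol, and the chloro member, -34.2 kcal/mol, about the same; the methyl member, -29.7 kcal/mol, and the trifluoromethyl member, -29.5 kcal/mol, and the hydrogen member, -29.0 kcal/mol, about the same. Does the reaction energy go along with the barrier here?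

Among the six members, in eight of the ten pairs that differ in both, the lower barrier in electronic energy above the separated molecules at ωB97M-V/def2-TZVP//B3LYP-D3(BJ)/def2-SVP in the gas phase goes with the lower reaction energy between the separate, relaxed molecules of the two sides, in the other two with the higher; in three further pairs the barrier differs though the reaction energy does not.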